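The bond that has to break in `CO[C:5]1=[CH:7][C@@H:8](c2ccncc2)[C:9]1=O>>CO[C:5](/[CH:7]=[CH:8]\c1ccncc1)=[C:9]=O` is C9-C8, and the drawing calls for no new link between two atoms that start out apart. As drawn, from left to right, this step is an electrocyclic ring opening of a cyclobutenone to a vinylketene.

The left-hand molecule is a four-membered carbon ring holding a ketone and a ring alkene, and it carries a methoxy group and a pyridine ring. The right-hand molecule is an open chain with a ketene at one end and the pyridine ring at the other.

On the left, C9 is the ketone carbon, bonded to oxygen, C5 and C8. On the right, it is the central carbon of the ketene, with one double bond to oxygen and another to C5. C9-C5 rises to a double bond. C5 bears the methoxy group. C5-C7 drops to a single bond. C7 bears one hydrogen. C7-C8 rises to a double bond. C8 bears one hydrogen and the pyridine ring, attached through the ring carbon opposite the nitrogen. On the left, C8 is a stereocentre; on the right, it is an alkene carbon. The alkene is drawn cis, with C5 and the pyridine ring on the same side.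

A reaction energy is the difference between the minima at the two ends of the path; the comparison is of electronic energies in the gas phase; one set of geometries, optimised at B3LYP-D3(BJ)/def2-SVP, serves both levels. At M06-2X/def2-TZVP this step's reaction energy is 11.6 kcal/mol; at ωB97M-V/def2-TZVP it is 14.2 kcal/mol: the reaction energy shifts by +2.6 kcal/mol. Within the class, over 127 counted steps, the shift has a median of +2.6 kcal/mol, eight of ten from +2.1 kcal/mol to +3.4 kcal/mol; among those counted, this step lies inside that span. As to a further step of the class, add 2.6 kcal/mol to the value at M06-2X/def2-TZVP, and the result estimates that step's reaction energy at ωB97M-V/def2-TZVP, give or take 0.8 kcal/mol, as far as that span reaches from the median; such a margin covers the move from one level to the other and says nothing of the error left at the second. Worked on this step, 11.6 kcal/mol plus 2.6 kcal/mol makes 14.2 kcal/mol: the value at ωB97M-V/def2-TZVP, to the tenth.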